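Looking at `C[N-:1][N+:5]#[C:8]C(F)(F)F.FC(F)(F)[N:2]=[CH2:7]>>C[N:1]1[N:5]=[C:8](C(F)(F)F)[N:2](C(F)(F)F)[CH2:7]1`, which bonds have to be made and which broken, and what stands on each side?

Two bonds have to be made, C8-N2 and N1-C7, and no bond is lost outright. The step drawn here, read from left to right, is a 1,3-dipolar cycloaddition of a nitrile imine to an imine.

The left side holds two molecules. The nitrile imine `C[N-:1][N+:5]#[C:8]C(F)(F)F` is an open chain: N1 carries a methyl group and a formal negative charge, N5 carries a formal positive charge, and C8, triply bonded to N5, carries a trifluoromethyl group. The imine `[CH2:7]=[N:2]C(F)(F)F` has a double bond N2-C7, with a trifluoromethyl group on N2 and two hydrogens on the methylene end C7.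

The right side holds one molecule, `C[N:1]1[CH2:7][N:2](C(F)(F)F)[C:8](C(F)(F)F)=[N:5]1`, a neutral ring of five atoms: N1, N5, C8, N2 and C7. In it C8-N5 drops to a double bond, and N2-C7 drops to a single bond. The formal charges on N1 and N5 are gone. N2 ends with three single bonds, to C8, to C7 and to its trifluoromethyl group.

Each reaction energy is taken between the separate, relaxed molecules of the two sides; the geometries come from B3LYP-D3(BJ)/def2-SVP and stay the same at both levels; the energies are electronic, in the gas phase. This step's reaction energy is -62.9 kcal/mol at M06-2X/def2-TZVP and -65.0 kcal/mol at ωB97M-V/def2-TZVP; that is a shift of -2.1 kcal/mol. Among the 49 steps counted for this class, the median shift is -2.6 kcal/mol and eight of ten fall between -3.2 kcal/mol and -1.9 kcal/mol; this step is among those counted and lies inside that span. Given a further step of the class, the estimate of the reaction energy at ωB97M-V/def2-TZVP is the value at M06-2X/def2-TZVP less 2.6 kcal/mol, give or take 0.7 kcal/mol, as far as that span reaches from the median; the margin tells how well the one level can stand in for the other in this class, not how accurate either is. This step by the rule: -62.9 kcal/mol less 2.6 kcal/mol comes to -65.5 kcal/mol; at ωB97M-V/def2-TZVP the calculation gives -65.0 kcal/mol, a gap of 0.5 kcal/mol, inside the margin.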